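Student: How high is the barrier for this step, and how long are the changing bonds at the transition state: `[C@@]12([C@@H](C(C)(C)C[C@@]1(C=O)C)[C@H](OC(=O)C)C[C@@H]([C@H]2[CH:5]=[O:9])C)O.C1[C:7](=[CH:1]COC1)[N:4]1[C@H](C(=O)[OH:6])CCC1>>[C@H]1([C@H:5]([OH:9])[C@H:1]2/[C:7](=[N+:4]3\CCC[C@H]3C([O-:6])=O)CCOC2)[C@]2(O)[C@@](C)(C=O)CC(C)([C@H]2[C@H](OC(=O)C)C[C@@H]1C)C`?

Tutor: From the structures alone, the forecaster thought that C1 would attack C5 while the carboxylic acid of the proline unit delivered H6 to O9. It pictured one cyclic arrangement in which acid activation and charge neutralisation would happen together. The forecaster argued that separated charge would have to be paid for by this proton transfer, so H6 should have moved substantially at the transition state. It reasoned that O9 would become far more basic than the carboxylate as negative charge gathered there. The forecaster expected H6-O6 to be clearly stretched at the saddle point. The forecaster expected a fairly advanced addition at C5-C1 since the acid should strongly activate the carbonyl. It reasoned that the substituted surroundings of both carbons should make that bond slightly longer. The forecaster reasoned that the strong enamine donor and the efficient acid assistance should help the step. It reasoned that the surroundings of the aldehyde and the charge separation should cost energy. The forecaster guessed one figure each for the barrier, for C5-C1 and for H6-O6.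

Now read the drawing itself. In the reactants C5 is double bonded to O9, C7 carries N4 and is double bonded to C1, and H6 sits on O6 of the acid. Between the two sides C5-C1 forms, O9-H6 forms and H6-O6 breaks. C7-C1 becomes single, N4-C7 turns into a double bond, and C5-O9 falls to a single bond. The product carries a formal positive charge on N4 and a formal negative charge on O6.

The step is an addition of a proline enamine to an aldehyde.

Both geometries and energies stem from a neural network potential named OrbMol v2.

For the height of the step, values are gas-phase electronic energy, counted from the partners' complex, unless noted. The calculation arrives at a barrier that comes to 9.9 kcal/mol. The blind forecast of 13.0 kcal/mol for the barrier was 3.1 kcal/mol too high. For the step as a whole there is a -4.9 kcal/mol reaction energy between the path's two minima. The path began from a single initial conformer.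

Next, the bonds. The bond orders are of Wiberg's kind, taken from GFN2-xTB. Around the enamine and the carbonyl, the saddle point has C7-C1 with a bond order of 1.35 at the saddle, N4-C7 with a bond order of 1.38 and C5-O9 with a bond order of 1.46.

Turn to the new carbon-carbon bond. The optimised structures give C5-C1 of length 1.58 Å at the end of the path, beside C5-C1 of length 2.07 Å in the transition structure. The forecast of 2.05 Å for C5-C1 lay 0.02 Å too short. This bond carries C5-C1 with a bond order of 0.39.

The proton comes last, and with it two bonds. On the receiving oxygen, the product has O9-H6 of length 1.00 Å at the path's end. The saddle point has O9-H6 at 1.51 Å in the transition state, and there the same bond shows O9-H6 with a bond order of 0.14.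

The bond that breaks carries H6-O6 with a bond order of 0.70. Its length appears as H6-O6 measuring 0.98 Å at the path's start, beside H6-O6 at 1.03 Å at the saddle point. The forecast of 1.20 Å for H6-O6 ended up 0.17 Å too long. The potential was trained to match ωB97M-V in def2-TZVPD. A shift fitted to DFT on similar steps lowered the energy of the saddle point by three tenths of a kcal/mol.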